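`C[N+:9](=[CH2:7])[CH2-:8].C[CH:4]=[CH2:5]>>C[N:9]1[CH2:7][CH2:5][C@H:4](C)[CH2:8]1`

`C[N+:9](=[CH2:7])[CH2-:8].N#CC[CH:4]=[CH2:5]>>C[N:9]1[CH2:7][CH2:5][C@@H:4](CC#N)[CH2:8]1`

The pair shown is made of two reactions of a single class: each time, from left to right as drawn, a 1,3-dipolar cycloaddition of an azomethine ylide to an alkene.

The methyl member and the cyanomethyl member share one partner on the left-hand side: the ylide `[CH2:7]=[N+:9]([CH2-:8])C`, in which N9 carries a methyl group and a positive charge, is double-bonded to C7 and singly bonded to C8, and C8 carries the negative charge. The other partner on that side is an alkene with its double bond between C4 and C5: `[CH2:5]=[CH:4]C` in the methyl member, `[CH2:5]=[CH:4]CC#N` in the cyanomethyl member. On the right-hand side each member has a single neutral molecule, `C[C@H:4]1[CH2:5][CH2:7][N:9](C)[CH2:8]1` and `C[N:9]1[CH2:7][CH2:5][C@@H:4](CC#N)[CH2:8]1`, with a ring of five atoms: N9, C7, C5, C4 and C8. The new bonds are C7-C5 and C8-C4. C7-N9 drops to a single bond, and C5-C4 drops to a single bond; no bond is gone outright. The one changed group stands on C4, an atom whose bonds change, on both sides: a methyl group in the methyl member, and in the cyanomethyl member a cyanomethyl group, whose methylene carbon is bonded to C4 and carries the cyano group.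

The same structures, those optimised at B3LYP-D3(BJ)/def2-SVP, are used at both levels; gas phase and electronic energy are common to the four reaction energies; lower means further towards the negative; at 1.0 kcal/mol or less apart, two reaction energies are too close to call; both reaction energies are defined alike: the difference between the separate, relaxed molecules of the two sides, with the left-hand side subtracted. At B3LYP-D3(BJ)/def2-SVP the reaction energy of the methyl member is -69.1 kcal/mol and that of the cyanomethyl member -71.7 kcal/mol, so that the cyanomethyl member lies 2.6 kcal/mol lower. At B3LYP-D3(BJ)/def2-TZVP, -61.8 kcal/mol is computed as the reaction energy of the methyl member, -64.4 kcal/mol as that of the cyanomethyl member; the cyanomethyl member's reaction energy is the lower of the two, by 2.6 kcal/mol. On paper, the cyanomethyl member's reaction forwards and the methyl member's backwards add up to an exchange, whose energy is the cyanomethyl member's reaction energy less the methyl member's. The methyl member's reaction energy shifts by +7.3 kcal/mol between B3LYP-D3(BJ)/def2-SVP and B3LYP-D3(BJ)/def2-TZVP; the cyanomethyl member's shifts by +7.3 kcal/mol; the difference is -2.6 kcal/mol both times: unchanged to the tenth. From 487 reactions of this class 603 pairs were formed and counted: by size, reaction energies shift by 6.9 kcal/mol in the median and differences change by 0.5 kcal/mol; eight in ten differences change by no more than 1.1 kcal/mol; for the 488 pairs that can be ranked at B3LYP-D3(BJ)/def2-SVP, the ranking at B3LYP-D3(BJ)/def2-TZVP is the same in 441, reversed in none and too close to call in 47; this pair is one of the pairs counted for the class. For one more pair from the class, the difference at B3LYP-D3(BJ)/def2-SVP is kept as the estimate at B3LYP-D3(BJ)/def2-TZVP, with 1.1 kcal/mol either way covering eight cases out of ten; the ranking is kept in 441 of 488 ranked pairs; one reaction energy alone shifts by 6.9 kcal/mol in the median, at least double the 0.5 kcal/mol of a difference; whether either level is right in itself, these counts do not say. The rule holds exactly here: the difference is the same to the tenth at both settings; at B3LYP-D3(BJ)/def2-SVP as at B3LYP-D3(BJ)/def2-TZVP, the lower reaction energy belongs to the cyanomethyl member.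

How often such an estimate holds was counted on some computed cases of the class; for further cases it may hold less often.

The reaction energies are better taken from ωB97M-V/def2-TZVP, which on the same geometries gives -73.4 kcal/mol for the methyl member and -75.8 kcal/mol for the cyanomethyl member.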